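`O=[S:1]1CCC1.CC(C)[C:3](=[O:8])[O:6][OH:9]`

In the left-hand sulfur compound, S1 stands in a four-membered ring, bonded to two methylene carbons and to one oxygen. In its partner, O9 carries H9 and is joined to O6; O6 is joined to C3, and C3 also carries the carbonyl oxygen O8 and an isopropyl group. The step as drawn is `O=[S:1]1CCC1.CC(C)[C:3](=[O:8])[O:6][OH:9]>>O=[S:1]1(=[O:9])CCC1.CC(C)[C:3]([OH:8])=[O:6]`. Comparing the two sides, S1-O9 forms and H9-O8 forms; O9-H9 breaks and O9-O6 breaks. C3-O8 drops to a single bond and O6-C3 rises to a double bond. On the right, S1 carries two oxygens, the four-membered ring is intact and the isopropyl group still stands on C3. The step drawn here, read from left to right, is an oxidation of a sulfoxide to a sulfone by a peracid. The barrier is computed for the neutral sulfoxide and the neutral peracid in the gas phase, so it gives no rate, and this step alone does not show how a sulfoxide compares with its sulfide. The saddle point and the minima on both sides were optimised at B3LYP-D3(BJ)/def2-SVP, and every other level named below is a single point on those geometries. How high is the saddle point at each level? What reaction energy comes with each barrier, and how far does each barrier lie from the value at the level of the geometry? Here the level is B3LYP-D3(BJ)/def2-SVP in the gas phase, energies are told in electronic energy and a barrier is measured from the separated molecules, save where something else is named. The calculation begins with a barrier of 6.0 kcal/mol at B3LYP-D3(BJ)/def2-SVP in the gas phase, in electronic energy, above the separated molecules. Beside it stands a -50.4 kcal/mol reaction energy at B3LYP-D3(BJ)/def2-SVP in the gas phase, in electronic energy, between the separate, relaxed molecules of the two sides. A second set of single points is taken on the same structures. There the saddle point comes out with a barrier of 20.9 kcal/mol at M06-2X/6-31G(d)//B3LYP-D3(BJ)/def2-SVP in the gas phase, in electronic energy, above the separated molecules. The two sides of the step are separated by a -54.6 kcal/mol reaction energy at M06-2X/6-31G(d)//B3LYP-D3(BJ)/def2-SVP in the gas phase, in electronic energy, between the separate, relaxed molecules of the two sides. From B3LYP-D3(BJ)/def2-SVP to M06-2X/6-31G(d)//B3LYP-D3(BJ)/def2-SVP the barrier, counted from the separated molecules, rises by 14.9 kcal/mol; both barriers are in electronic energy in the gas phase. A third set of single points is again taken on the same structures. These yield a barrier of 17.2 kcal/mol at ωB97X-D/def2-SVP//B3LYP-D3(BJ)/def2-SVP in the gas phase, in electronic energy, above the separated molecules. Alongside comes a -54.5 kcal/mol reaction energy at ωB97X-D/def2-SVP//B3LYP-D3(BJ)/def2-SVP in the gas phase, in electronic energy, between the separate, relaxed molecules of the two sides. From B3LYP-D3(BJ)/def2-SVP to ωB97X-D/def2-SVP//B3LYP-D3(BJ)/def2-SVP the barrier, counted from the separated molecules, rises by 11.2 kcal/mol; both barriers are in electronic energy in the gas phase. Outside that comparison, for steps of this kind the more reliable ωB97M-V/def2-TZVP puts the reaction energy about 13 kcal/mol lower than M06-2X/6-31G(d) does, which would make it about -68 kcal/mol for this step. ωB97M-V/def2-TZVP also gives this step a barrier of 18.9 kcal/mol, though it may overshoot there.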